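`O=[S:10]1(=O)[CH2:6][CH:4]=[CH:8][C:3](Oc2ccccc2)=[CH:9][CH2:7]1`

Two bonds have to break, C6-S10 and C7-S10, and the drawing shows no new bond to be made between atoms that were apart: `O=[S:10]1(=O)[CH2:6][CH:4]=[CH:8][C:3](Oc2ccccc2)=[CH:9][CH2:7]1>>O=[S:10]=O.c1ccc(O/[C:3](=[CH:8]/[CH:4]=[CH2:6])[CH:9]=[CH2:7])cc1`.

I read the starting material the way I read any ring on a route plan. The ring has seven atoms: S10, C6, C4, C8, C3, C9 and C7. S10 carries two oxygens, and C3 carries the phenoxy group. The ring has two carbon-carbon double bonds, and the open chain on the right has three. C6-C4 rises to a double bond, C8-C3 rises to a double bond, and C9-C7 rises to a double bond. C4-C8 drops to a single bond, and C3-C9 drops to a single bond.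

As drawn, from left to right, this step is a cheletropic loss of sulfur dioxide from a 2,7-dihydrothiepine 1,1-dioxide to a hexa-1,3,5-triene whose middle double bond is cis along the chain.

What I want to know is what that step costs, and any such figure comes with a level of theory attached. The saddle point and the minima on both sides were optimised at B3LYP-D3(BJ)/def2-SVP, and the other two levels are single points on those geometries. How high is the barrier at the level of the optimisation? What do the two single points give for the same structures? How far apart are the figures?

Unless something else is named, an energy here is an electronic energy at B3LYP-D3(BJ)/def2-SVP in the gas phase, and a barrier is counted from the reactant at its lowest located minimum.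

For the loss of sulfur dioxide from the ring, the calculation arrives at a 19.2 kcal/mol barrier in electronic energy above the reactant at its lowest located minimum at B3LYP-D3(BJ)/def2-SVP in the gas phase. The first single point gives a 29.8 kcal/mol barrier in electronic energy above the reactant at its lowest located minimum at M06-2X/6-311+G(d,p)//B3LYP-D3(BJ)/def2-SVP in the gas phase. The second single point gives a 27.7 kcal/mol barrier in electronic energy above the reactant at its lowest located minimum at PBE0-D3(BJ)/def2-SVP//B3LYP-D3(BJ)/def2-SVP in the gas phase.

Now the far end of the path, with sulfur dioxide and the triene apart from each other. The level of the optimisation gives an 11.9 kcal/mol reaction energy in electronic energy between the separate, relaxed molecules of the two sides at B3LYP-D3(BJ)/def2-SVP in the gas phase. The first single point gives a 17.3 kcal/mol reaction energy in electronic energy between the separate, relaxed molecules of the two sides at M06-2X/6-311+G(d,p)//B3LYP-D3(BJ)/def2-SVP in the gas phase. The second single point gives a 22.8 kcal/mol reaction energy in electronic energy between the separate, relaxed molecules of the two sides at PBE0-D3(BJ)/def2-SVP//B3LYP-D3(BJ)/def2-SVP in the gas phase.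

Back to the barrier, with each single point set against the level of the optimisation. Going from B3LYP-D3(BJ)/def2-SVP to M06-2X/6-311+G(d,p)//B3LYP-D3(BJ)/def2-SVP, in electronic energy in the gas phase, raises the barrier, counted from the reactant at its lowest located minimum, by 10.6 kcal/mol. For the other single point, going from B3LYP-D3(BJ)/def2-SVP to PBE0-D3(BJ)/def2-SVP//B3LYP-D3(BJ)/def2-SVP, in electronic energy in the gas phase, raises the barrier, counted from the reactant at its lowest located minimum, by 8.5 kcal/mol.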